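In `O=[C:7]=[CH:6]/[CH:2]=[C:5](/c1cc(F)cc(F)c1)[CH:1]=[CH2:3]>>O=[C:7]1[CH2:3][CH:1]=[C:5](c2cc(F)cc(F)c2)[CH:2]=[CH:6]1`, the ketene carbon C7 bears oxygen and C6 and carries no hydrogen, while the other chain end is the methylene carbon C3, which bears two hydrogens and C1. The step drawn here, read from left to right, is a six-electron ring closure of a dienylketene to a cyclohexa-2,4-dienone. The neighbours of the two chain ends, C6 and C1, each carry one hydrogen, as does C2. The reactant is an open chain of six carbons, C7, C6, C2, C5, C1 and C3, with carbon-carbon double bonds at C7-C6, C2-C5 and C1-C3. Its one substituent is a difluorophenyl group on C5, and each of that group's two fluorines stands meta to the aryl carbon bonded to C5. Along the chain, C5 lies two bonds from C3 and three bonds from C7. The product is a six-membered carbocycle in which C7 is a ketone carbon bonded to C6 and C3, and C3 is a methylene carbon between C7 and C1. The one bond that forms is C7-C3, which joins the two chain ends. C7-C6 drops to a single bond, C2-C5 drops to a single bond, and C1-C3 drops to a single bond. C6-C2 rises to a double bond, and C5-C1 rises to a double bond. No bond breaks in the drawing. Every structure stays as optimised in the gas phase; a solvent model changes the energy alone; every barrier here is an electronic energy at B3LYP-D3(BJ)/def2-SVP; barriers are heights above the minimum at the reactant end of the path. This step's barrier is 6.9 kcal/mol in the gas phase and 6.6 kcal/mol in a conductor-like polarizable continuum model of toluene; the shift with the change of medium is -0.3 kcal/mol. Among the steps counted for the class, 67 in all, the shifts centre on a median of -0.2 kcal/mol, with eight of ten inside -0.3 kcal/mol to -0.1 kcal/mol; this step, itself counted, lies at the lower edge of that span. Turning to a further step of this class, the class's rule gives that step's barrier in the conductor-like model of toluene as the one in the gas phase less 0.2 kcal/mol, the margin being 0.1 kcal/mol, the farthest that the span runs from its median; what the margin covers is the shift's spread among the counted steps, not a model's error. On the present step 6.9 kcal/mol less 0.2 kcal/mol comes out at 6.7 kcal/mol; computed in the conductor-like model of toluene, the barrier is 6.6 kcal/mol, so that 0.1 kcal/mol lies between the two, inside the margin; without the 0.2 kcal/mol of the rule the gap is 0.3 kcal/mol.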